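Exam question: in the reaction `COC(=O)C[C:4]#[N+:7][S-:2].O=C[CH:9]=[CH2:8]>>COC(=O)C[C:4]1=[N:7][S:2][CH2:8][C@@H:9]1C=O`, which bonds change, how high is the barrier, where does the transition state lie, and in what sequence do the new bonds appear?

Start with the groups around the reacting atoms. In the left-hand partner `COC(=O)C[C:4]#[N+:7][S-:2]`, C4 carries a methylene group, and this methylene group links it to the methyl ester. C4 is triple-bonded to N7, which bears the positive formal charge. S2 sits on N7 and bears the negative formal charge. C4 and S2 are thus the two ends of a chain of three atoms. In the other partner `[CH2:8]=[CH:9]C=O`, C9 carries the formyl group and C8 is the unsubstituted methylene end of the double bond.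

As drawn, from left to right, this step is a 1,3-dipolar cycloaddition of a nitrile sulfide to an alkene.

The product `COC(=O)C[C:4]1=[N:7][S:2][CH2:8][C@@H:9]1C=O` shows which atoms meet. The formyl-bearing carbon C9 goes to C4, and the methylene end C8 goes to S2. So two bonds form, C4-C9 and S2-C8. C9-C8 drops to a single bond, and C4-N7, drawn triple on the left, is drawn double on the right. The product as drawn holds a five-membered ring of three carbons, one nitrogen and one sulfur. The formyl group stays on C9, and the methylene link to the ester stays on C4.

Three matters remain open. How high is the barrier? Where on the path does the transition state lie? Do C4-C9 and S2-C8 change together, or one after the other?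

Energies are given in electronic energy at B3LYP-D3(BJ)/def2-SVP in the gas phase, unless something else is named, and a barrier is counted from the complex of the two partners. Bond orders are Wiberg bond orders in the IAO basis.

The atoms to watch along the path are the two pairs that the new bonds join, and for these pairs, at 24% of the stretch of the path in which the bonds change the electronic energy at B3LYP-D3(BJ)/def2-SVP in the gas phase is 6.0 kcal/mol above the complex of the two partners, with C4-C9 at 2.53 Å (bond order 0.10), S2-C8 at 2.67 Å (0.22).

The next place to look at is the transition state. The calculation finds a barrier of 7.9 kcal/mol in electronic energy above the complex of the two partners at B3LYP-D3(BJ)/def2-SVP in the gas phase. Beside it stands a barrier of 9.5 kcal/mol in electronic energy above the complex of the two partners at ωB97M-V/def2-TZVP//B3LYP-D3(BJ)/def2-SVP in the gas phase.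

As for its place, the transition state comes at 41% of the stretch of the path in which the bonds change, and judged by how far the bond changes have come, the transition state is early. The path runs in one stage.

Now the sequence of the two new bonds: C4-C9 reaches half of its change at 59% of the stretch of the path in which the bonds change, and S2-C8 reaches half of its change at 53% of that stretch.

Then the same two pairs of atoms come up once more, past the transition state: at 98% of the stretch of the path in which the bonds change the electronic energy at B3LYP-D3(BJ)/def2-SVP in the gas phase is 24.7 kcal/mol below the complex of the two partners, with C4-C9 at 1.60 Å (bond order 0.90), S2-C8 at 2.03 Å (0.90).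

At 98% of that stretch the path is not yet at its end: the energy there lies 7.0 kcal/mol above the minimum at the product end of the path. The step has a reaction energy in electronic energy between the minima at the two ends of the path at B3LYP-D3(BJ)/def2-SVP in the gas phase that comes to -31.7 kcal/mol. For steps of this kind the more reliable ωB97M-V/def2-TZVP puts the reaction energy about 10 kcal/mol lower than B3LYP-D3(BJ)/def2-SVP does, which would make it about -42 kcal/mol for this step.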